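`[CoH:6]<-1(<-[C-:4]#[O+])(<-[P:2](c2ccccc2)(c2ccccc2)c2ccccc2)(<-[CH:5](CC([C@@H]2[C@@]3(O)[C@@H](CC2)CC(=O)C3=C)=O)=[CH2:1]1)<-[C-]#[O+]`

We start with what stays the same on both sides of the step: the bicyclic enone with its tertiary alcohol, and the ketone and methylene that tie it to C5. On the board we write the step like this: `[CoH:6]<-1(<-[C-:4]#[O+])(<-[P:2](c2ccccc2)(c2ccccc2)c2ccccc2)(<-[CH:5](CC([C@@H]2[C@@]3(O)[C@@H](CC2)CC(=O)C3=C)=O)=[CH2:1]1)<-[C-]#[O+]>>[Co:6](<-[P:2](c1ccccc1)(c1ccccc1)c1ccccc1)(<-[C-]#[O+])(<-[C-:4]#[O+])[CH2:1][CH2:5]CC([C@H]1CC[C@@H]2[C@@]1(O)C(C(=O)C2)=C)=O`. What happens here is a hydride shift from cobalt to the inner carbon of a bound alkene. C5-H6 forms while Co6-H6 and Co6-C5 turn into an agostic contact. Though it is not drawn, at the end H6 and C5 are still held by Co6, an agostic contact. The ligands of Co6 at the start include triphenylphosphine and two carbon monoxide ligands. At the start the alkene is already lined up with the bond from Co6 to H6. On Co6, P2 starts opposite H6, and at the end it still stands opposite H6. The energies and structures come from OrbMol v2, which is a neural network potential; OrbMol v2 was fitted to ωB97M-V/def2-TZVPD, and a small network taught at this level on like steps corrected energies and geometries alike. The complex was taken as a singlet at all three points, and one arrangement of the ligands was computed. No other reactive group of the molecule was tested.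

The forecaster saw the drawing, the kind of step, the method and a note on the starting form, and no number. The forecaster read the metal as saturated, and it reasoned that the strong donor phosphine across from the hydride weakened and activated Co6-H6, making hydride delivery easy. It judged that the carbonyls kept the metal fairly electron-poor and held the alkene only moderately, so little hold had to be given up, and that with no costly reorganisation beforehand the barrier was just the intrinsic migration of hydrogen, small for a cobalt hydride. It expected H6 to reach the more substituted C5 while the terminal C1 stayed on cobalt, with the methylene and ketone beside C5 adding only modest steric cost and slight withdrawal, and the bicyclic part too far off to matter. It reasoned that swapping a metal-hydrogen bond and an alkene pi bond for a carbon-hydrogen bond and a cobalt-carbon bond was mildly downhill, helped perhaps by an agostic or weak ketone contact at the vacant site of an unsaturated alkyl. From that mild exothermicity it expected an early, hydride-like saddle point, with H6 still near cobalt and still well away from C5.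

Now we look at what the calculation gives. Gas-phase electronic energy is meant, measured from the starting minimum. We find a saddle point 3.1 kcal/mol above the start. The barrier rests on one initial conformer. The guess for the barrier, 9.0 kcal/mol, lay 5.9 kcal/mol too high. The board also carries 4.3 kcal/mol for the reverse step. The step ends 1.2 kcal/mol below its start, and the forecast of -5.0 kcal/mol for the end minus the start was 3.8 kcal/mol too low. The electronic energies contain no zero-point energy, while a hydrogen moves in this step.

Next we follow the moving hydrogen. C5-H6 is 1.61 Å in the transition state and 1.20 Å in the product form, and the guess for C5-H6 at the saddle point, 1.75 Å, was 0.14 Å too long. In the reactant form Co6-H6 is 1.47 Å, at the saddle point 1.49 Å, in the product form 1.67 Å, and the guess of 1.53 Å for Co6-H6 in the transition structure lay 0.04 Å too long. The angle C1-Co6-H6 is 87° in the transition structure. Then we turn to the alkene carbons. Co6-C5 passes from 2.23 Å in the reactant form to 2.15 Å at the saddle point and to 2.18 Å in the product form. Co6-C1 goes from 2.07 Å at the saddle point to 1.96 Å in the product form, and C5-C1 moves from 1.36 Å through 1.40 Å in the transition structure to 1.48 Å. Last, we check the ligands that ride along. In the reactant form Co6-P2 is 2.20 Å, at the transition state 2.18 Å, in the product form 2.15 Å, and Co6-C4 is 1.77 Å in the reactant form, 1.80 Å in the transition structure and 1.83 Å in the product form. The drawing fixed which carbon ends on cobalt, and the calculation did not choose it.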